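Picture what the forecaster had on the desk: two drawn molecules, the product, the list of bonds that change, and the question. What was missing? Every number of the calculation. Let us read the same drawings. The reaction is `COC[N:1]=[N+:4]=[N-:7].C1[CH:5]=[CH:2]1>>COC[N:1]1[N:4]=[N:7][C@@H:2]2C[C@H:5]12`, and partner A is `COC[N:1]=[N+:4]=[N-:7]`, which bears N1, N4 and N7, and partner B is `[CH:2]1=[CH:5]C1`, which bears C2 and C5. One molecule carries three nitrogens in a row, with a methoxymethyl group on N1. The other is a ring of three carbons with one double bond. N1-C5 forms and N7-C2 forms, so a new ring closes onto the small carbon ring. Nothing breaks in the drawing.

How did the forecaster get from there to a barrier? The forecaster reasoned that the small ring would make an unusually eager reaction partner. It reasoned that turning the two alkene carbons into saturated ones should set energy free, and that the pi orbitals should already lean toward the shape needed at the saddle point. The methoxymethyl group was expected to matter hardly at all for the rate. The forecaster thought that the complex of the two molecules would lie somewhat below the free molecules, and that the climb from there should stay below that of an ordinary alkene.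

And the geometry? The forecaster argued that a strongly energy-releasing addition with so reactive a partner should have an early saddle point with both new bonds still long. It mistook the terminal nitrogen N7 for the more nucleophilic end of the three-nitrogen chain (in an azide that end is the substituted nitrogen, N1), and so reasoned that N7-C2 should be the shorter contact. N1 was expected to trail with the longer contact N1-C5. The forecaster thought that the unevenness could come only from the nitrogen chain, since the alkene should treat both its carbons alike.

Now to the optimised saddle point, where the reacting atoms form a ring of five atoms. You start with the substituted end of the chain, where the structure has an N1-C5 distance of 2.22 Å at the transition state. For this contact, the forecast of 2.38 Å for N1-C5 came out 0.16 Å too long. What about the terminal end? There you find an N7-C2 distance of 2.26 Å. The forecast of 2.22 Å for N7-C2 came out 0.04 Å too short, which counts as a hit.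

Lengths are one way of asking how far a bond has come; bond orders are another. A word on definitions: charges are IAO charges and bond orders are Wiberg bond orders in the IAO basis, at B3LYP-D3(BJ)/def2-SVP. In these terms the bond order of N1-C5 at the transition state, 0.26, and that of N7-C2, 0.27, are about the same. The old multiple bonds are also part of the picture, with a bond order of 1.62 for C5-C2 at the transition state and a bond order of 2.17 for N4-N7. How far along is the whole event? On average the two forming bonds stand at 25% of their change in bond order. On the place of the saddle point along the path, the blind forecast that the transition state would be early holds: this is an early transition state.

You may also ask what the motion across the saddle point looks like. The vibrational analysis yields a single imaginary frequency of 403i cm-1, and the path has a single stage.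

What does it cost each molecule to get into shape? Before any energy, the convention: what follows is electronic energy at ωB97M-V/def2-TZVP on geometries from B3LYP-D3(BJ)/def2-SVP in the gas phase wherever nothing else is named, with each barrier counted from the complex of the two partners. Bending the nitrogen chain takes 15.0 kcal/mol of electronic energy to distort partner A into its transition-state shape at B3LYP-D3(BJ)/def2-SVP in the gas phase. The carbon ring takes 5.3 kcal/mol of electronic energy to distort partner B into its transition-state shape at B3LYP-D3(BJ)/def2-SVP in the gas phase. Against these stands an electronic interaction energy of -11.3 kcal/mol between the two distorted partners at the transition state at B3LYP-D3(BJ)/def2-SVP in the gas phase.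

Where does the path end? The calculation finds a -52.6 kcal/mol reaction energy in electronic energy between the minima at the two ends of the path at ωB97M-V/def2-TZVP//B3LYP-D3(BJ)/def2-SVP in the gas phase.

How high is the climb, then? From the complex to the saddle point you have a 16.8 kcal/mol barrier in electronic energy above the complex of the two partners at ωB97M-V/def2-TZVP//B3LYP-D3(BJ)/def2-SVP in the gas phase. Set against this number, the blind forecast of 12.0 kcal/mol for the barrier in electronic energy above the complex of the two partners at ωB97M-V/def2-TZVP//B3LYP-D3(BJ)/def2-SVP in the gas phase came out 4.8 kcal/mol too low.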